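One bond has to be made and two have to be broken in `C[NH:4][N:9](N)[CH2:6][C:8]#N>>N[N:9]=[CH2:6].C[NH:4][C:8]#N`: N4-C8 forms, while C6-C8 and N9-N4 break. What is called its class here: steps of two public data sets, computed anew, whose bonds form, break and change in order between the same elements and in the same pattern as this one's. The single reactant `C[NH:4][N:9](N)[CH2:6][C:8]#N` carries a chain of three nitrogen atoms. The central atom of that chain, N9, is bonded to N4, to a terminal amino group and to the methylene carbon C6, and it bears no hydrogen. N4 bears a methyl group and one hydrogen. C6 bears two hydrogens and the cyano group, whose carbon is C8; C8 is triple-bonded to its unlabelled nitrogen. All atoms are neutral as drawn, and the reactant holds no ring. The four reacting atoms lie along one path in the drawn structure: N4 is bonded to N9, N9 to C6 and C6 to C8. The one link missing from that path is N4-C8, the bond that forms. At the saddle point the reacting atoms form a ring of four atoms. Loss of C6-C8 detaches the cyano group from C6, and loss of N9-N4 detaches the methylamino nitrogen from the central nitrogen, and the one molecule comes apart into two. C6-N9 rises to a double bond, which gives `[CH2:6]=[N:9]N`, the hydrazone of formaldehyde: C6 now bears its two hydrogens and N9 its amino group. The other product, `C[NH:4][C:8]#N`, is a cyanamide, in which N4 bears the cyano group beside its methyl group and hydrogen. On geometries from B3LYP-D3(BJ)/def2-SVP throughout: electronic energies in the gas phase, with barriers from the minimum at the reactant end of the path. From B3LYP/def2-SVP to B3LYP-D3(BJ)/def2-SVP this step's barrier goes from 59.1 kcal/mol to 58.7 kcal/mol: by -0.4 kcal/mol. Of its class 48 steps are computed alike: for them that move has a median of -0.7 kcal/mol, and eight of ten lie between -1.4 kcal/mol and 0.0 kcal/mol: this step lies inside that span. For a next step of this class computed alike: add the class's median to the barrier at B3LYP/def2-SVP and allow for 0.7 kcal/mol: in eight of ten or more of these steps the sum lay that near the barrier at B3LYP-D3(BJ)/def2-SVP. For this step too the sum came within the allowance: 58.4 kcal/mol, 0.3 kcal/mol from its barrier at B3LYP-D3(BJ)/def2-SVP; taken as it is, the barrier at B3LYP/def2-SVP misses that at B3LYP-D3(BJ)/def2-SVP by 0.4 kcal/mol; this step is one of the 48 steps counted.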